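What sits at the reacting atoms in `c1cccc2c1C(N(C2=O)CC[N:3]1CCc2ccccc2C1)=O.C(=C)[CH2:4][Br:1]>>C=C[CH2:4][N@+:3]1(CCN2C(=O)c3ccccc3C2=O)CCc2ccccc2C1.[Br-:1]`? The substrate holds a six-membered ring fused to a benzene ring, and a five-membered imide ring. N3 stands in the fused ring, and a two-carbon chain joins it to the imide nitrogen. C4 is a methylene carbon that carries Br1 and a vinyl group. In the product N3-C4 is a new bond and N3 bears a positive formal charge. C4-Br1 is lost, and bromide stands alone.

The change drawn is an SN2 attack on an alkyl halide by a tertiary amine.

How high is the barrier of this step? And what has to be known before that question has an answer: which kind of energy, and counted from what? A sceptic wants those terms settled before any figure.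

Gas-phase electronic energy is meant, counted from the separate molecules, save where noted. Geometries and energies stem from the neural network potential OrbMol v2.

On those terms, the saddle point of this step carries a 20.5 kcal/mol barrier, in electronic energy, above the isolated molecules. What becomes of that figure once vibrations and the standard state enter the count? The treatment of low modes after Grimme places each vibration's entropy between that of a harmonic oscillator and that of a free rotor, the softer the vibration the closer to the rotor, while zero-point energy and enthalpy stay harmonic. The barrier counted from the separated molecules grows by 14.7 kcal/mol as free energy (1 atm, 298 K, Grimme's treatment of low modes) replaces electronic energy. The saddle point then carries a 35.2 kcal/mol barrier, in free energy, above the separated molecules. The path was followed from a single starting conformer.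

One doubt remains: what changes if the substrate and the allyl bromide are counted as bound to each other, and not as two separate molecules? Counting from the complex of the two partners instead of the isolated molecules puts 6.2 kcal/mol on the electronic barrier. The saddle point carries a 26.7 kcal/mol barrier, in electronic energy, above the partners' complex. And what does the free energy give for that same bound pair? The calculation arrives at a 28.4 kcal/mol barrier, in free energy, above the complex of the two partners. The potential approximates ωB97M-V in def2-TZVPD.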